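Let us start where the forecaster started, with the drawing: `c1ccc([C:4]#[N+:3][S-:1])cc1.c1cncc([C:6]#[CH:9])c1>>c1ccc(-[c:4]2[n:3][s:1][c:6](-c3cccnc3)[cH:9]2)cc1`. The forecaster thought at once of the bonding to be gained, and it reasoned that the step should run strongly downhill.

The step drawn here, read from left to right, is a 1,3-dipolar cycloaddition of a nitrile sulfide to an alkyne.

Let us name the players on the board: partner A is `[S-:1][N+:3]#[C:4]c1ccccc1`, which bears S1, N3 and C4, and partner B is `[CH:9]#[C:6]c1cccnc1`, which bears C6 and C9. We read the drawing slowly. In partner A, C4 carries the phenyl ring and a triple bond to N3, N3 carries the formal plus charge, and S1 at the end of the chain carries the formal minus charge. In partner B, C9 is the terminal alkyne carbon with its hydrogen, and C6 carries the pyridyl ring. Two bonds form, C4-C9 and S1-C6, and the drawing marks none as breaking. S1, N3, C4, C9 and C6 end up in one five-membered ring.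

Now we follow the forecaster from those structures to its guesses. It concluded that the transition state should be early, with both forming bonds still long. The forecaster expected C4 to be the more electrophilic end and to pair with C9, whose hydrogen should offer no resistance. It reasoned that the sulfur end would be softer and more diffuse. It expected the pyridyl ring on C6 to get in the way on that side. It reasoned that a finished sulfur-carbon bond would itself be long. The forecaster concluded that the S1-C6 distance at the transition state should exceed the C4-C9 distance. The forecaster reasoned that partner A would be a reactive, short-lived species, and it inferred its barrier from that reactivity.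

Now we turn to the calculation. Before any energy goes on the board, we fix our terms: energies are given in free energy (low modes after Grimme, 1 M) at ωB97M-V/def2-TZVP//B3LYP-D3(BJ)/def2-SVP in the gas phase and a barrier is counted from the complex of the two partners, unless something else is named. We begin with the shape of the path, and here the path runs in one stage. Across the whole step, the calculation arrives at a reaction energy that comes to -72.4 kcal/mol in free energy (low modes after Grimme, 1 M) between the minima at the two ends of the path at ωB97M-V/def2-TZVP//B3LYP-D3(BJ)/def2-SVP in the gas phase. How high is the pass on the way there? The computed path has a barrier that comes to 19.9 kcal/mol in free energy (low modes after Grimme, 1 M) above the complex of the two partners at ωB97M-V/def2-TZVP//B3LYP-D3(BJ)/def2-SVP in the gas phase. The blind forecast of 19.0 kcal/mol for the barrier in free energy (low modes after Grimme, 1 M) above the complex of the two partners at ωB97M-V/def2-TZVP//B3LYP-D3(BJ)/def2-SVP in the gas phase proved 0.9 kcal/mol too low, which counts as a hit.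

Let us draw the saddle point itself and take the carbon-carbon contact on its own. The optimised structure has a C4-C9 distance of 2.23 Å at the transition state. The forecast of 2.25 Å for C4-C9 proved 0.02 Å too long, which counts as a hit. For scale, we write beside it a C4-C9 distance of 1.44 Å at the product end of the path.

Now the sulfur end. Back at the saddle point, we have an S1-C6 distance of 2.89 Å at the transition state. The forecast of 2.55 Å for S1-C6 proved 0.34 Å too short. Beside it we write an S1-C6 distance of 1.74 Å at the product end of the path.

Next we leave the geometry and look at the electrons, with the two partners taken apart. Partner A brings the HOMO of partner A at -5.7 eV at B3LYP-D3(BJ)/def2-SVP and the LUMO of partner A at -1.9 eV at B3LYP-D3(BJ)/def2-SVP. Partner B brings the HOMO of partner B at -6.9 eV at B3LYP-D3(BJ)/def2-SVP and the LUMO of partner B at -1.5 eV at B3LYP-D3(BJ)/def2-SVP. Crossing these levels, the gap from the HOMO of partner A to the LUMO of partner B at B3LYP-D3(BJ)/def2-SVP, 4.3 eV, is smaller than the gap from the HOMO of partner B to the LUMO of partner A at B3LYP-D3(BJ)/def2-SVP, 5.0 eV.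

Where does the charge go once the partners meet, and how far have the bonds travelled? We need our definitions for both questions: charges are IAO charges and bond orders are Wiberg bond orders in the IAO basis, at B3LYP-D3(BJ)/def2-SVP. At the saddle point, partner A has given up 0.05 e of charge at the transition state, and partner B has taken up 0.05 e of charge at the transition state.

We take the bonds in turn. The new pair shows C4-C9 with a bond order of 0.26 at the transition state and S1-C6 with a bond order of 0.17. The two triple bonds of the drawing stand at C4-N3 with a bond order of 2.14 and C9-C6 with a bond order of 2.57. Measured along the way from one end of the path to the other, C4-C9 has made 21% of its change in bond order, and S1-C6 has made 15% of its change in bond order. On average the two forming bonds stand at 18% of their change in bond order. The blind forecast that the transition state would be early holds: the saddle point is early.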